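Let us look at what is drawn in `CC(C)C[CH2:8][N+:9]#[C-:7]>>CC(C)C[CH2:8][C:7]#[N:9]`. C8 is a methylene end. It carries the rest of the branched alkyl chain on one side and is bound to N9 on the other. N9 bears the formal plus charge and is triple-bonded to the terminal C7, which bears the formal minus charge. In the product `CC(C)C[CH2:8][C:7]#[N:9]` the same three atoms sit in another order: C8 is bound to C7, and C7 is triple-bonded to N9. One molecule goes in and one comes out. C8-C7 forms and C8-N9 breaks.

What should this step cost and release, judging from the structures alone? The forecaster reasoned that swapping the bond at nitrogen for a bond at carbon should release energy. It reasoned that the terminal carbon would also shed its electron deficiency. The forecaster assumed that a simple primary carbon would leave that energy independent of the chain. The forecaster pictured C8 bridging the two ends of the triple bond. The forecaster expected the migrating bond to weaken before the new one forms. The forecaster thought that a primary carbon would give little electronic help to a bridged cationic centre.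

Now we want numbers, and we agree on how to quote them: barriers are counted from the reactant at its lowest located minimum; unless something else is named they are given in electronic energy, in the gas phase, at ωB97M-V/def2-TZVP//B3LYP-D3(BJ)/def2-SVP. For our saddle point the calculation gives a barrier of 37.5 kcal/mol in electronic energy above the reactant at its lowest located minimum at ωB97M-V/def2-TZVP//B3LYP-D3(BJ)/def2-SVP in the gas phase. The blind forecast of 38.0 kcal/mol for the barrier in electronic energy above the reactant at its lowest located minimum at ωB97M-V/def2-TZVP//B3LYP-D3(BJ)/def2-SVP in the gas phase came out 0.5 kcal/mol too high, which counts as a hit. The overall balance of the step comes to a -20.5 kcal/mol reaction energy in electronic energy between the separate, relaxed molecules of the two sides at ωB97M-V/def2-TZVP//B3LYP-D3(BJ)/def2-SVP in the gas phase. The blind forecast of -22.0 kcal/mol for the reaction energy in electronic energy between the separate, relaxed molecules of the two sides at ωB97M-V/def2-TZVP//B3LYP-D3(BJ)/def2-SVP in the gas phase came out 1.5 kcal/mol too low, which counts as a hit.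

From where do we count? The drawing has one molecule on the reactant side, with no second partner to separate. The minimum at the reactant end of the path offers a starting point of its own, and from it we read a barrier of 37.5 kcal/mol in electronic energy above the minimum at the reactant end of the path at ωB97M-V/def2-TZVP//B3LYP-D3(BJ)/def2-SVP in the gas phase.

Next we keep the geometries and change the method. Keeping the structures of the saddle point and of the minima on both sides as B3LYP-D3(BJ)/def2-SVP gave them, the barrier in electronic energy above the reactant at its lowest located minimum in the gas phase is 43.2 kcal/mol at B3LYP-D3(BJ)/def2-SVP, 38.4 kcal/mol at M06-2X/6-311+G(d,p), 39.5 kcal/mol at M06-2X/6-31G(d), 40.1 kcal/mol at ωB97X-D/def2-TZVP and 37.5 kcal/mol at ωB97M-V/def2-TZVP. We can also write each method on the board as a shift: in electronic energy in the gas phase, the change from B3LYP-D3(BJ)/def2-SVP to M06-2X/6-311+G(d,p)//B3LYP-D3(BJ)/def2-SVP lowers the barrier, counted from the reactant at its lowest located minimum, by 4.8 kcal/mol. Next to it goes the companion entry: in electronic energy in the gas phase, the change from B3LYP-D3(BJ)/def2-SVP to M06-2X/6-31G(d)//B3LYP-D3(BJ)/def2-SVP lowers the barrier, counted from the reactant at its lowest located minimum, by 3.7 kcal/mol. Likewise, in electronic energy in the gas phase, the change from B3LYP-D3(BJ)/def2-SVP to ωB97X-D/def2-TZVP//B3LYP-D3(BJ)/def2-SVP lowers the barrier, counted from the reactant at its lowest located minimum, by 3.1 kcal/mol.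

Last, we surround the molecule with a continuum. Going from the gas phase to a conductor-like polarizable continuum model of acetonitrile at B3LYP-D3(BJ)/def2-SVP, in electronic energy, moves the barrier, counted from the reactant at its lowest located minimum, by 0.4 kcal/mol, which counts as about the same, and going from the gas phase to the SMD (solvation model based on density) continuum model of acetonitrile at B3LYP-D3(BJ)/def2-SVP, in electronic energy, moves the barrier, counted from the reactant at its lowest located minimum, by 0.0 kcal/mol, which counts as about the same. Toluene goes on the board beside it: going from the gas phase to a conductor-like polarizable continuum model of toluene at B3LYP-D3(BJ)/def2-SVP, in electronic energy, moves the barrier, counted from the reactant at its lowest located minimum, by 0.2 kcal/mol, which counts as about the same, and going from the gas phase to the SMD (solvation model based on density) continuum model of toluene at B3LYP-D3(BJ)/def2-SVP, in electronic energy, moves the barrier, counted from the reactant at its lowest located minimum, by 0.1 kcal/mol, which counts as about the same.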